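How close can someone get to this step's barrier and transition state from the structures alone?

Begin with what the forecaster had in hand. It could see the structures, the bonds that change, the level, the medium and what was asked, and it saw no number of the calculation. The step as drawn is `[BH3-:5][NH3+:1].COC[C:8](C1CCC1)=[O:7]>>[BH2:5][NH2:1].COC[C@H:8](C1CCC1)[OH:7]`. The step drawn here, read from left to right, is a transfer of two hydrogens from an amine borane to a carbonyl group. Partner A is `[BH3-:5][NH3+:1]`, which bears N1, H5, B5 and H1, and partner B is `COC[C:8](=[O:7])C1CCC1`, which bears O7 and C8.

Read the drawing first. B5 and N1 are bonded to each other, B5 carries H5, and N1 carries H1. C8 is double-bonded to O7 and bears both the four-membered ring and the methoxymethyl group. Two bonds form, H1-O7 and H5-C8, while two break, H1-N1 and B5-H5. C8-O7 drops to a single bond.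

From these structures the forecaster reasoned that H5 would move as a hydride to C8 and that H1 would move as a proton to O7. It reasoned that the hydride transfer should lead, since boron hydrides were strongly hydridic and C8 was the electrophilic site. The forecaster judged H1-N1 to be much less acidic, and it reasoned that O7 would become a good proton acceptor only once the hydride was advancing. It expected H5 to sit roughly midway between B5 and C8, and it expected H1 to stay mostly on N1. For the barrier, the forecaster reasoned that a ketone carbon would be less electrophilic than an aldehyde carbon, and it expected the tight cyclic arrangement of two molecules to add an entropy cost in free energy. The forecaster concluded that the transition state would be central overall, with the hydride transfer leading and the proton transfer beginning.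

Now to what the calculation gives. Energies are given in free energy (harmonic, 1 M) at ωB97M-V/def2-TZVP//B3LYP-D3(BJ)/def2-SVP in the gas phase, unless something else is named, and a barrier is counted from the separated molecules. For the climb to the saddle point, the calculation has a 14.6 kcal/mol barrier in free energy (harmonic, 1 M) above the separated molecules at ωB97M-V/def2-TZVP//B3LYP-D3(BJ)/def2-SVP in the gas phase. The blind forecast of 27.0 kcal/mol for the barrier in free energy (harmonic, 1 M) above the separated molecules at ωB97M-V/def2-TZVP//B3LYP-D3(BJ)/def2-SVP in the gas phase came out 12.4 kcal/mol too high. From left to right, the step comes with a -19.7 kcal/mol reaction energy in free energy (harmonic, 1 M) between the separate, relaxed molecules of the two sides at ωB97M-V/def2-TZVP//B3LYP-D3(BJ)/def2-SVP in the gas phase.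

What do the two partners pay to reach that point? The electronic distortion energy of partner B at B3LYP-D3(BJ)/def2-SVP in the gas phase, 15.1 kcal/mol, is smaller than that of partner A, 21.9 kcal/mol. Against these costs stands an electronic interaction energy of -38.0 kcal/mol between the two distorted partners at the transition state at B3LYP-D3(BJ)/def2-SVP in the gas phase.

Next come the bonds themselves. On boron, the optimised structures have B5-H5 measuring 1.23 Å at the reactant end of the path and then B5-H5 measuring 1.36 Å at the transition state. The same hydrogen reaches toward the carbonyl carbon with H5-C8 measuring 1.41 Å. The forecast of 1.45 Å for H5-C8 came out 0.04 Å too long, which counts as a hit. The other hydrogen starts with H1-N1 measuring 1.03 Å at the reactant end of the path and then shows H1-N1 measuring 1.17 Å at the transition state. The forecast of 1.15 Å for H1-N1 came out 0.02 Å too short, which counts as a hit. On the oxygen side, the saddle-point structure has H1-O7 measuring 1.32 Å.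

How far has each bond come? For that question, by bond order is meant the Wiberg bond order in the IAO basis, by charge the IAO charge, at B3LYP-D3(BJ)/def2-SVP. Along the path the bonds change in one stage. For the hydrogen H5, B5-H5 has made 45% of its change in bond order at the transition state, and H5-C8 has made 43% of its change in bond order. At the transition state, B5-H5 and H5-C8 are about equally far along. For the hydrogen H1, H1-N1 has made 33% of its change in bond order at the transition state, and H1-O7 has made 33% of its change in bond order. H1-O7 and H1-N1 are about equally far along at the transition state. On average the four forming and breaking bonds stand at 39% of their change in bond order at the transition state, with a synchronicity of 0.91 at the transition state. The blind forecast that the transition state would be central does not hold: the transition state is early.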